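`COC[C:6]1=[CH:7][C:2](=O)[C@@H:3]1[Si](C)(C)C>>COC/[C:6]([CH:7]=[C:2]=O)=[CH:3]\[Si](C)(C)C`

`C[Si](C)(C)[C@@H:3]1[C:2](=O)[CH:7]=[C:6]1c1ccncc1>>C[Si](C)(C)/[CH:3]=[C:6](\c1ccncc1)[CH:7]=[C:2]=O`

The two reactions drawn here belong to one class: read from left to right, each is an electrocyclic ring opening of a cyclobutenone to a vinylketene.

One group separates the two structures: the substituent on C6 is a methoxymethyl group in the methoxymethyl member and a 4-pyridyl group in the 4-pyridyl member. The rest of each molecule is identical. Each reactant contains a four-membered carbon ring made up of C2, C3, C6 and C7. C2 is the ketone carbon and carries the oxygen outside the ring. C3 is a saturated stereocentre bearing one hydrogen and a trimethylsilyl group. C6 and C7 are joined by the ring double bond, and C7 bears one hydrogen. The same bond changes are drawn for both members. The C2-C3 bond breaks, and this opens the ring. C2-C7 rises to a double bond, C6-C3 rises to a double bond, and C7-C6 drops to a single bond. The varied group stands on C6. This atom is bonded directly to C3, one end of the breaking bond, and is itself an end of two bonds that change their drawn order. Each product is an open chain in which C7, C2 and the oxygen form the ketene unit, and C6 and C3 form a new carbon-carbon double bond. In each product, C3 carries the trimethylsilyl group and its hydrogen, and C6 carries the varied group.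

The kind of energy and the level stay the same throughout: electronic energy, at B3LYP-D3(BJ)/def2-SVP; which barrier is the lower is said only for gaps over 1.0 kcal/mol; the zero of both barriers is the reactant at its lowest located minimum; one set of geometries, from the gas phase, serves both media.

The barriers in the gas phase are 26.0 kcal/mol for the methoxymethyl member and 24.9 kcal/mol for the 4-pyridyl member: the two lie 1.1 kcal/mol apart, and the 4-pyridyl member has the lower barrier.

For the methoxymethyl member the barrier in a conductor-like polarizable continuum model of acetonitrile is 27.6 kcal/mol, for the 4-pyridyl member it is 26.8 kcal/mol: 0.8 kcal/mol apart, and so too close to call.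

The barriers move by +1.6 kcal/mol for the methoxymethyl member and by +1.9 kcal/mol for the 4-pyridyl member between the gas phase and the conductor-like model of acetonitrile; the 4-pyridyl member's barrier less the methoxymethyl member's makes a gap of -1.1 kcal/mol before the change and of -0.8 kcal/mol after, a move of 0.3 kcal/mol.

Taking the counted pairs of the class together, 350 pairs of 307 reactions, by size, the median move is 1.4 kcal/mol for a barrier and 0.4 kcal/mol for a gap, and eight gaps of ten move by 0.7 kcal/mol or less; 237 of the pairs have a gap that is called in the gas phase: in the conductor-like model of acetonitrile the order is kept in 213 of these, turned round in none and too close to call in 24; this pair is one of those counted.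

When a further pair of the class is taken up, carry the gap over from the gas phase to the conductor-like model of acetonitrile unchanged and allow 0.7 kcal/mol, which covers eight cases of ten; the barriers themselves move at least twice as far: 1.4 kcal/mol in the median against 0.4 kcal/mol; these numbers leave aside how near the continuum model comes to the truth.

Worked on this pair: a move of 0.3 kcal/mol, within the allowance of 0.7 kcal/mol; the pair's order, called in the gas phase, comes too close to call in the conductor-like model of acetonitrile.

How often such an estimate holds was counted on some computed cases of the class; for further cases it may hold less often.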